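`c1ccc([N+:3](=[CH2:1])[O-:2])cc1.Brc1ccc([C:9]#[CH:6])cc1`

Two bonds have to be made: C1-C9 and O2-C6. I write the reaction down: `c1ccc([N+:3](=[CH2:1])[O-:2])cc1.Brc1ccc([C:9]#[CH:6])cc1>>Brc1ccc([C:9]2=[CH:6][O:2][N:3](c3ccccc3)[CH2:1]2)cc1`. The step drawn here, read from left to right, is a 1,3-dipolar cycloaddition of a nitrone to an alkyne.

I read the left side. C1 is the methylene carbon, double-bonded to N3. N3 carries the phenyl group and also O2. N3 bears the formal plus charge, O2 the formal minus charge. On the alkyne, C6 is the terminal carbon with its hydrogen. C9 is the carbon that carries the bromophenyl ring.

Now the right side. C1 is bonded to C9, and O2 is bonded to C6. C1, N3, O2, C6 and C9 make a ring of five atoms in the drawn molecule. Neither formal charge remains. C1-N3 drops to a single bond. C9-C6 goes from triple to double as drawn. The phenyl group stays on N3, and the bromine stays on its ring.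

That much I can read off the drawing. The path I cannot read off, so I turn to the calculation. I fix the terms now. Here the level is B3LYP-D3(BJ)/def2-SVP in the gas phase, energies are told in electronic energy and a barrier is measured from the complex of the two partners, save where something else is named. By bond order is meant the Wiberg bond order in the IAO basis.

On the climb I look at C1 and C9, and at O2 and C6. 25% into the stretch of the path in which the bonds change, the electronic energy at B3LYP-D3(BJ)/def2-SVP in the gas phase stands at 12.6 kcal/mol above the complex of the two partners; C1-C9 is 2.47 Å long (bond order 0.14), O2-C6 is 2.22 Å long (0.18).

Where does the transition state lie on this stretch? 41% of the stretch of the path in which the bonds change lies before the transition state.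

How high is that saddle point? The calculation puts it at a barrier of 15.1 kcal/mol at B3LYP-D3(BJ)/def2-SVP in the gas phase, in electronic energy, above the complex of the two partners. Beside it stands a barrier of 17.6 kcal/mol at ωB97M-V/def2-TZVP//B3LYP-D3(BJ)/def2-SVP in the gas phase, in electronic energy, above the complex of the two partners.

How far have the two forming bonds come there? The two forming bonds have made 30% of their change in bond order at the transition state, on average: by that measure (under 40% early, over 60% late) it is early; where it lies on the way, in per cent of the stretch, is another measure.

Which of C1-C9 and O2-C6 has come further at that saddle point? At the transition state, O2-C6 and C1-C9 are about equally far along.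

And over the whole path, do these two bonds change together, or one after the other? Along the path C1-C9 and O2-C6 change together.

Where does each of them reach the middle of its change? C1-C9 has made half of its change by 54% of the stretch of the path in which the bonds change, and O2-C6 has made half of its change by 54% of that stretch.

I note the shape of the whole. The path has a single stage.

Once more I look at C1 and C9, and at O2 and C6. 100% into the stretch of the path in which the bonds change, the electronic energy at B3LYP-D3(BJ)/def2-SVP in the gas phase stands at 34.1 kcal/mol below the complex of the two partners; C1-C9 is 1.54 Å long (bond order 0.96), O2-C6 is 1.40 Å long (1.02). The point at 100% of that stretch is not the path's end: its energy stands 11.9 kcal/mol above the minimum at the product end of the path. The step carries a reaction energy of -46.0 kcal/mol at B3LYP-D3(BJ)/def2-SVP in the gas phase, in electronic energy, between the minima at the two ends of the path.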